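Which bonds have to be made and broken in `CO[CH:8]=[C:1]=O.CC(C)[C:2](C)=[C:7]=O>>CO[C@H:8]1[C:1](=O)[C@:2](C)(C(C)C)[C:7]1=O`? C8-C7 forms, C1-C2 forms: two new bonds between the partners. C8-C1 drops to a single bond, and C2-C7 drops to a single bond. Nothing breaks outright: C8 stays joined to C1, and C2 stays joined to C7.

What does each reacting carbon carry? In the methoxy ketene `CO[CH:8]=[C:1]=O`, C8 is the end carbon of the ketene unit and bears one hydrogen and a methoxy group, while C1 is the central carbon and bears the oxygen. In the second ketene, `C[C:2](=[C:7]=O)C(C)C`, C2 is the end carbon and bears a methyl group and an isopropyl group, while C7 is the central carbon and bears the oxygen.

What is linked to what? Each new bond joins the end carbon of one ketene to the central carbon of the other: C8 to C7, and C2 to C1. The product `CO[C@H:8]1[C:1](=O)[C@:2](C)(C(C)C)[C:7]1=O` holds a four-membered ring of carbon atoms. Going round it, the atoms run C8, C1, C2, C7 and back to C8. C1 and C7 are the two ring carbonyl carbons, with C8 and C2 between them on either side. The product holds every atom of both partners.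

What does each of these carbons hold in the end? C1 and C7 each start with two double bonds, one to oxygen and one to the end carbon of their own ketene. In the product each has its double bond to oxygen and two single bonds to ring neighbours. C8 and C2 each start with one double bond and two single bonds. In the product each has four single bonds.

How high is the barrier to this step?

Each number in a solvent rests on single points at the gas-phase geometries, in electronic energy at B3LYP-D3(BJ)/def2-SVP, and is set against the gas phase; the barrier is counted from the complex of the two partners; up to 0.5 kcal/mol counts as about the same. The calculation gives the step a barrier of 21.7 kcal/mol in the gas phase.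

With the conductor-like model, acetonitrile lowers the barrier by 4.6 kcal/mol; toluene lowers it by 2.5 kcal/mol. With SMD, acetonitrile lowers the barrier by 4.6 kcal/mol; toluene lowers it by 2.2 kcal/mol. For each solvent the two continuum models, the conductor-like one and SMD, give barriers within 0.5 kcal/mol of each other.

By charge is meant the IAO charge. The labelled atoms are the four carbons C8, C1, C2 and C7, at which C8-C7 forms, C1-C2 forms, C8-C1 drops to a single bond and C2-C7 drops to a single bond. At the transition state the labelled atoms bear 0.22 e less charge, signs aside, than at the reactant end of the path. In every 100 steps computed alike whose labelled atoms bear over 0.10 e less charge, signs aside, at the transition state, acetonitrile in the conductor-like model lowers the barrier in 31, raises it in 34 and leaves it about the same in 35: this step belongs to the 31 with the lower barrier; in SMD acetonitrile lowers this step's barrier.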